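The problem as set: for `C[C:1](C)([OH:5])[C:9](C)(C)[C:7](N)=O>>C[C:1](C)=[C:9](C)C.N[C:7](=O)[OH:5]`, how high is the barrier above the reactant, and what kind of transition state is it, judged by how far the changing bonds have come? The convention for the answer comes next. Bond orders (Wiberg, IAO basis) and IAO charges are ours, at B3LYP-D3(BJ)/def2-SVP on the geometries of the RGD1 data set. The saddle point and the energies are that set's own: electronic energies at B3LYP-D3/TZVP in the gas phase, each side as the set optimised it, each molecule on its own. The set assigned the saddle point to this reaction with a trained classifier, and it reports no path followed from it at a DFT level.

I read the structures. In the reactant, O5 sits on C1, C1 is bonded to C9, and C9 carries the amide carbon C7. In the products, O5 sits on C7 in `N[C:7](=O)[OH:5]`, and the other product is `C[C:1](C)=[C:9](C)C`. So C7-O5 forms. C9-C7 breaks. C1-O5 breaks. C1-C9 rises to a double bond. The reacting atoms C1, O5, C7 and C9 close a ring of four atoms at the transition state. That is my bond list, and I commit to it.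

Now what to expect. The forecaster reasoned that a four-membered arrangement overlaps poorly and should be costly. It thought the methyl groups on C1 and C9 would support the charges that build up there. It reasoned that the amino group would make C7 a weaker target for O5, but that O5 should be close to C7 from the beginning. Weighing these, it expected a high barrier, though not an extreme one. It expected C1-O5 to be clearly stretched and C9-C7 to be stretched somewhat further.

How high is it? For this step the calculation gives a barrier above the reactant that comes to 63.9 kcal/mol. On that height: the blind forecast of 49.0 kcal/mol for the barrier came out 14.9 kcal/mol too low. The two sides differ by a reaction energy that comes to 16.2 kcal/mol. The way back has a reverse barrier of 47.7 kcal/mol above the separate products.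

How stretched are the bonds? The optimised saddle point shows 1.62 Å for C7-O5 and 1.79 Å for C9-C7 and 2.12 Å for C1-O5 at the transition state. The forecast of 2.18 Å for C9-C7 came out 0.39 Å too long. For the carbon-oxygen bond that breaks, the forecast of 2.02 Å for C1-O5 came out 0.10 Å too short, which counts as a hit.

How far has each bond come? In shares of bond order, C1-O5 has made 74% of its change in bond order, and C9-C7 has made 37% of its change in bond order. For the new bond, C7-O5 has made 61% of its change in bond order. Over all three, the three forming and breaking bonds have made 57% of their change in bond order on average.

Answer: a barrier of 63.9 kcal/mol above the reactant at B3LYP-D3/TZVP; a central transition state.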